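How high is the barrier of the step `CC(=O)[C:6](C)=[N+:3]=[N-:8].COC[CH:1]=[S:7]>>COC[C@H:1]1[N:8]=[N:3][C@:6](C)(C(C)=O)[S:7]1`, and how far does its value depend on the energy that is quoted?

Two bonds have to be made: C6-S7 and N8-C1. No bond is drawn as breaking. S7-C1 drops to a single bond, and C6-N3 drops to a single bond. On the left, C6 carries a methyl group and an acetyl group, N3 bears the formal positive charge and N8 the formal negative charge, while C1 carries a methoxymethyl group and a double bond to S7. On the right stands a ring of five atoms: C1, N8, N3, C6 and S7. The step drawn here, read from left to right, is a 1,3-dipolar cycloaddition of a diazo compound to a thiocarbonyl group. In the transition state the reacting atoms form a ring of five atoms, s-cis at the carbonyl group on C6, whose oxygen stands on the same side of its bond to C6 as the double bond C6-N3.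

How high does the saddle point stand above the two separated molecules? How does that number move from one kind of energy to the next? What do other levels give on the same geometries? And where does the step end?

Unless something else is named, barriers are counted from the separated molecules and given in electronic energy, in the gas phase, at ωB97M-V/def2-TZVP//B3LYP-D3(BJ)/def2-SVP. The calculation gives the step a barrier that comes to 5.6 kcal/mol above the separated molecules, in electronic energy at ωB97M-V/def2-TZVP//B3LYP-D3(BJ)/def2-SVP in the gas phase.

Zero-point energy is the vibrational energy that a molecule retains even in its lowest vibrational state. With that term included, the step shows a barrier that comes to 7.0 kcal/mol above the separated molecules, in electronic energy with zero-point energy at ωB97M-V/def2-TZVP//B3LYP-D3(BJ)/def2-SVP in the gas phase. Next comes a barrier that comes to 6.4 kcal/mol above the separated molecules, in enthalpy at ωB97M-V/def2-TZVP//B3LYP-D3(BJ)/def2-SVP in the gas phase. The move to free energy brings a barrier that comes to 20.6 kcal/mol above the separated molecules, in free energy (harmonic, 1 atm) at ωB97M-V/def2-TZVP//B3LYP-D3(BJ)/def2-SVP in the gas phase. The treatment of the low modes is the next choice, and it leads to a barrier that comes to 21.0 kcal/mol above the separated molecules, in free energy (low modes after Grimme, 1 atm) at ωB97M-V/def2-TZVP//B3LYP-D3(BJ)/def2-SVP in the gas phase. The standard state is the final choice: the harmonic treatment then gives a barrier that comes to 18.7 kcal/mol above the separated molecules, in free energy (harmonic, 1 M) at ωB97M-V/def2-TZVP//B3LYP-D3(BJ)/def2-SVP in the gas phase, and the low-mode treatment gives a barrier that comes to 19.1 kcal/mol above the separated molecules, in free energy (low modes after Grimme, 1 M) at ωB97M-V/def2-TZVP//B3LYP-D3(BJ)/def2-SVP in the gas phase.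

The second question concerns the method, with the geometries held fixed. Level after level on the same structures (the saddle point and the minima on both sides, from B3LYP-D3(BJ)/def2-SVP), the barrier in electronic energy above the separated molecules in the gas phase reads 3.1 kcal/mol at B3LYP-D3(BJ)/def2-SVP, 4.5 kcal/mol at M06-2X/6-311+G(d,p), 7.4 kcal/mol at ωB97X-D/6-311+G(d,p), 6.2 kcal/mol at ωB97X-D/def2-SVP and 5.6 kcal/mol at ωB97M-V/def2-TZVP. Taken one at a time, from B3LYP-D3(BJ)/def2-SVP to M06-2X/6-311+G(d,p)//B3LYP-D3(BJ)/def2-SVP the barrier, counted from the separated molecules, rises by 1.4 kcal/mol; both barriers are in electronic energy in the gas phase. In the same comparison, from B3LYP-D3(BJ)/def2-SVP to ωB97X-D/def2-SVP//B3LYP-D3(BJ)/def2-SVP the barrier, counted from the separated molecules, rises by 3.1 kcal/mol; both barriers are in electronic energy in the gas phase. Likewise, from B3LYP-D3(BJ)/def2-SVP to ωB97X-D/6-311+G(d,p)//B3LYP-D3(BJ)/def2-SVP the barrier, counted from the separated molecules, rises by 4.3 kcal/mol; both barriers are in electronic energy in the gas phase.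

The path ends in the ring. The step has a -17.4 kcal/mol reaction energy between the minima at the two ends of the path, in electronic energy at B3LYP-D3(BJ)/def2-SVP in the gas phase. It also has a -26.0 kcal/mol reaction energy between the minima at the two ends of the path, in electronic energy at ωB97M-V/def2-TZVP//B3LYP-D3(BJ)/def2-SVP in the gas phase.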